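I start from what is drawn. The reactant is `C[C:6]1(C)[NH:3][CH:8](O)[CH2:1]1`. It is a ring of four atoms: C6, N3, C8 and C1. C6 carries two methyl groups. C8 carries a hydroxyl group and one hydrogen. N3 has one hydrogen and sits between C6 and C8. C1 is a methylene group and sits between C8 and C6 on the other side.

The products are `C[C:6](C)=[NH:3]` and `O[CH:8]=[CH2:1]`. I compare them with the ring. C6-C1 breaks. C8-N3 breaks. These two bonds lie opposite each other in the ring. C6-N3 rises to a double bond. C8-C1 rises to a double bond. So the ring splits into two pieces of two ring atoms each, and each piece keeps its own substituents.

What would one expect from the structures alone? The forecaster reasoned that two single bonds have to be weakened while the new double bonds would come in only afterwards. It reasoned that this should cost a good deal of energy for a neutral ring of this kind. The forecaster thought that the hydroxyl group would decide which bond goes first. It reasoned that stretching C8-N3 should put positive charge on C8, where the oxygen lone pair could steady it. The forecaster pictured N3 then pushing its lone pair toward C6, so that C6-C1 would release its electrons toward C1. It expected C8-N3 to change before C6-C1, and it expected the path to run in two stages through one saddle point. The forecaster judged that the transition state would be central along the path.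

Now I walk the path. I need conventions before I look at anything: unless something else is named, an energy here is an electronic energy at B3LYP-D3(BJ)/def2-SVP in the gas phase, and a barrier is counted from the minimum at the reactant end of the path. For the bonds, the bond orders are of Wiberg's kind, in the IAO basis and the charges are IAO charges.

I begin at the reactant end and look at the two ring bonds that have to go. There, at 3% of the stretch of the path in which the bonds change the electronic energy at B3LYP-D3(BJ)/def2-SVP in the gas phase is 9.8 kcal/mol above the minimum at the reactant end of the path, with C6-C1 at 1.67 Å (bond order 0.94), C8-N3 at 1.57 Å (0.92).

Next I want to know where each of the two bonds passes the middle of its change. For the carbon-carbon bond, C6-C1 reaches half of its change at 65% of the stretch of the path in which the bonds change. For the carbon-nitrogen bond, C8-N3 reaches half of its change at 64% of that stretch. On the sequence: the blind forecast that C8-N3 would change before C6-C1 along the path does not hold: along the path C8-N3 and C6-C1 change together. The forecast that the path would run in two stages does not hold: the path has a single stage.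

Where is the top? I find that the transition state comes at 72% of the stretch of the path in which the bonds change. As to its position, the blind forecast that the transition state would be central does not hold: judged by how far the bond changes have come, the transition state is late.

I then look just past the top, again at the same two bonds. Here at 74% of the stretch of the path in which the bonds change the electronic energy at B3LYP-D3(BJ)/def2-SVP in the gas phase is 67.8 kcal/mol above the minimum at the reactant end of the path, with C6-C1 at 2.16 Å (bond order 0.29), C8-N3 at 2.07 Å (0.30).

How high is the climb? The path itself has a 67.9 kcal/mol barrier in electronic energy above the minimum at the reactant end of the path at B3LYP-D3(BJ)/def2-SVP in the gas phase. A single-point energy on the same geometries yields a 71.3 kcal/mol barrier in electronic energy above the minimum at the reactant end of the path at ωB97M-V/def2-TZVP//B3LYP-D3(BJ)/def2-SVP in the gas phase. Concerning the height, the blind forecast of 50.0 kcal/mol for the barrier in electronic energy above the minimum at the reactant end of the path at B3LYP-D3(BJ)/def2-SVP in the gas phase lies 17.9 kcal/mol under the calculated value.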